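In `C[C:5]([C:7](=[O:6])[NH2:2])=[C:3](C)C>>C[C:5](=[C:7]=[O:6])[C:3](C)(C)[NH2:2]` the bond to be made is C3-N2 and the bond to be broken is C7-N2. Its class: steps of two public data sets, computed anew, in which bonds between the same elements form, break and change their order in the same pattern. The reactant, `C[C:3](C)=[C:5](C)[C:7]([NH2:2])=[O:6]`, is a primary amide whose carbonyl carbon C7 stands directly on an alkene. C7 carries the oxygen O6 through a double bond, and the amino nitrogen N2 and the alkene carbon C5 through single bonds. N2 bears two hydrogens, and both stay on it through the step. C5 bears one methyl group beside C7 and is joined to C3 by a double bond. C3 bears two methyl groups, so neither alkene carbon has a hydrogen, and the alkene has four carbon substituents. The amino group is exchanged between C7 and C3, two carbons that both stand on C5; neither drawn structure has a bond between N2 and C5. One molecule stands on each side of the arrow, and the two are isomers. C5-C3 drops to a single bond, and C7-C5 rises to a double bond. C7-O6 is drawn as a double bond on both sides. The product, `C[C:5](=[C:7]=[O:6])[C:3](C)(C)[NH2:2]`, is a ketene in which C7 has two neighbours, C5 and O6; C3 is now a saturated carbon bearing two methyl groups and the amino group, and C5 keeps its methyl group. At the saddle point N2, C3, C5 and C7 form a ring of four atoms, and C7-O6 lies outside that ring. Geometries from B3LYP-D3(BJ)/def2-SVP; on them electronic energies in the gas phase, barriers from the minimum at the reactant end of the path. 56.6 kcal/mol at B3LYP/def2-SVP, 56.4 kcal/mol at B3LYP-D3(BJ)/def2-SVP: this step's barrier moves by -0.2 kcal/mol between the two. Of its class 181 steps are computed alike: for them that move has a median of -0.4 kcal/mol, and eight of ten lie between -1.1 kcal/mol and +0.1 kcal/mol: this step lies inside that span. A small median move, -0.4 kcal/mol: what counts on a next step of this class computed alike is the allowance, 0.7 kcal/mol around the barrier at B3LYP/def2-SVP with the median added: it held in eight of ten or more of these steps. On this step itself 56.6 kcal/mol with the median added gives 56.2 kcal/mol, 0.2 kcal/mol from the 56.4 kcal/mol at B3LYP-D3(BJ)/def2-SVP: within that allowance; without the median added the miss is 0.2 kcal/mol; this step is itself among the 181 steps counted.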